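The bonds to be made and broken stand in the drawing `CO[C:3](=[CH2:8])[O:2][CH2:6][C:9](C(C)(C)C)=[CH2:1]>>CO[C:3]([CH2:8][CH2:1][C:9](C(C)(C)C)=[CH2:6])=[O:2]`: C8-C1 is the new bond and O2-C6 is lost. As drawn, from left to right, this step is a Claisen-type [3,3]-sigmatropic rearrangement of an allyl vinyl or allyl aryl ether, sulfide or amine. The reactant is an open chain. C3 carries a methoxy group, O2 and, by a double bond, the methylene carbon C8. O2 links C3 to the methylene carbon C6, and C6 is bonded to C9. C9 carries a tert-butyl group and, by a double bond, the methylene carbon C1. The product is a methyl ester, in which C3 bears the methoxy group, the carbonyl oxygen O2 and C8. On this side C8 and C1 are two methylene carbons in a chain that joins C3 to C9. C9 here carries the tert-butyl group and, by a double bond, the methylene carbon C6. Four further bonds differ between the two drawings: C3-O2 rises to a double bond, C6-C9 rises to a double bond, C8-C3 drops to a single bond, and C9-C1 drops to a single bond.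

One set of geometries, optimised at B3LYP-D3(BJ)/def2-SVP, serves both levels; each reaction energy is taken between the reactant and the product, each at its lowest located minimum; electronic energies in the gas phase are used throughout. At M06-2X/def2-TZVP this step's reaction energy is -32.4 kcal/mol; at ωB97M-V/def2-TZVP it is -35.2 kcal/mol, a shift of -2.8 kcal/mol. Within the class, over 2,197 counted steps, the median shift is -2.6 kcal/mol, with eight of ten between -3.4 kcal/mol and -1.4 kcal/mol; among those counted, this step lies inside that span. For a further step of this class, take 2.6 kcal/mol off its reaction energy at M06-2X/def2-TZVP to estimate the one at ωB97M-V/def2-TZVP, give or take 1.2 kcal/mol, as far as that span reaches from the median; it is the shift's spread that the margin measures: how near either level comes to the true value is another matter. Worked on this step, -32.4 kcal/mol less 2.6 kcal/mol makes -35.0 kcal/mol; at ωB97M-V/def2-TZVP the calculation gives -35.2 kcal/mol; the two values lie 0.2 kcal/mol apart, inside the margin.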